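I look at the drawings. The methyl member is `CCC(=O)[N-:9][N+:2](C)=[CH2:7].C[CH:5]=[CH2:6]>>CCC(=O)[N:9]1[N:2](C)[CH2:7][C@@H:5](C)[CH2:6]1`. The carbamoyl member is `CCC(=O)[N-:9][N+:2](C)=[CH2:7].NC(=O)[CH:5]=[CH2:6]>>CCC(=O)[N:9]1[N:2](C)[CH2:7][C@H:5](C(N)=O)[CH2:6]1`. The dipole is identical in both. N2 carries a methyl group and is doubly bonded to the methylene carbon C7. N9 carries the propanoyl group and the formal negative charge. In the alkene, C6 is a bare methylene end. C5 carries the group that varies: a methyl group in one member, a carbamoyl group in the other.

I mark what must happen. C7-C5 forms. N9-C6 forms. C7-N2 drops to a single bond, and C5-C6 drops to a single bond. The drawn product has a five-membered ring. The changed group sits directly on C5, an atom that gains a bond. C6, the other alkene atom, is its neighbour.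

Now my questions. What does the swap do to the barrier? How long is each forming bond at the transition state? How evenly do the two bonds change?

I need energies now. What follows is electronic energy at ωB97M-V/def2-TZVP on geometries from B3LYP-D3(BJ)/def2-SVP in the gas phase, with each barrier counted from the separated molecules, wherever nothing else is named. In the calculation, going from the methyl member to the carbamoyl member lowers the barrier in electronic energy above the separated molecules at ωB97M-V/def2-TZVP//B3LYP-D3(BJ)/def2-SVP in the gas phase by 9.5 kcal/mol, from 14.4 kcal/mol to 4.9 kcal/mol.

Now the two transition states, side by side. The group sits on C5. I take C7-C5 now. Computed, C7-C5 at the transition state of the carbamoyl member, 2.37 Å, is longer than that bond at the transition state of the methyl member, 2.22 Å. Then N9-C6, the bond at the methylene end of the alkene. In the optimised structures, N9-C6 at the transition state of the methyl member, 2.28 Å, is longer than that bond at the transition state of the carbamoyl member, 2.11 Å.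

How far have the two bonds come? I fix the meaning of the term: bond orders are Wiberg bond orders in the IAO basis, at B3LYP-D3(BJ)/def2-SVP. The calculation finds that the mean share of their change in bond order that the two forming bonds have made at the transition state of the methyl member, 32%, and that at the transition state of the carbamoyl member, 30%, are about the same. The transition state is early in both members.

How evenly do the two bonds change? I note a synchronicity of 0.90 at the transition state of the methyl member and a synchronicity of 0.85 at the transition state of the carbamoyl member.

Where does the step end? I read that the reaction energy in electronic energy between the separate, relaxed molecules of the two sides at ωB97M-V/def2-TZVP//B3LYP-D3(BJ)/def2-SVP in the gas phase for the carbamoyl member, -49.7 kcal/mol, is lower than that for the methyl member, -48.0 kcal/mol.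

I want a second pair of barriers. Computed, the barrier in electronic energy above the separated molecules at B3LYP-D3(BJ)/def2-SVP in the gas phase for the methyl member, 9.0 kcal/mol, is higher than that for the carbamoyl member, -0.6 kcal/mol.

Now I return to the distances. Does the barrier go along with the N9-C6 distance?

In this pair the lower barrier in electronic energy above the separated molecules at ωB97M-V/def2-TZVP//B3LYP-D3(BJ)/def2-SVP in the gas phase goes with the shorter N9-C6 distance at the transition state.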